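Question: for the step `N([CH:1]=[O:3])[NH:9][NH2:5]>>[H]/[N:5]=[N:9]/N[CH2:1][OH:3]`, how high is the barrier, where do the two hydrogens stand at the saddle point, and how far along does that saddle point lie?

The forecaster pictured the step as a double hydrogen transfer in which both hydrogens would move at once. The drawn structures show what has to happen. H9 sits on N9 and H5 on N5 in `[NH2:5][NH:9]N[CH:1]=[O:3]`. In `[H]/[N:5]=[N:9]/N[CH2:1][OH:3]` the former H9 is bonded to C1 and the former H5 to O3. N9-H9 breaks and N5-H5 breaks, C1-H9 forms and O3-H5 forms. The forecaster reasoned that turning the nitrogen-nitrogen single bond into a double bond should cost energy, and it reasoned that reducing the carbonyl group should return roughly as much. The forecaster concluded that the step should be about thermoneutral. It thought that the passage of H9 from N9 to C1 would be a tight, hydride-like shift. With no driving force to help, the barrier was expected to lie above that of a simple proton transfer. For H5 the forecaster argued that a balanced reaction should leave both partial bonds stretched to alike lengths, and it expected each to be somewhat longer than a normal bond. The forecaster inferred that the transition state should sit roughly midway between the two ends.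

Now the calculation, starting with geometry. In the optimised saddle point the reacting atoms form a ring of six atoms. H5 starts with an N5-H5 distance of 1.02 Å at the reactant end of the path, and the saddle point has an N5-H5 distance of 1.08 Å at the transition state. On this breaking bond, the forecast of 1.25 Å for N5-H5 came out 0.17 Å too long. Toward the oxygen, the same structure shows an O3-H5 distance of 1.63 Å, against an O3-H5 distance of 0.97 Å at the product end of the path. The blind forecast of 1.27 Å for O3-H5 at the transition state came out 0.36 Å too short. The other hydrogen is found with an N9-H9 distance of 1.54 Å and a C1-H9 distance of 1.31 Å.

The next question is how far each bond has changed; by bond order is meant the Wiberg bond order in the IAO basis, by charge the IAO charge. For the H9 pair, N9-H9 has covered 65% of the way to its product bond order at the transition state, and C1-H9 has covered 57% of the way to its product bond order. For the H5 pair, N5-H5 has covered 21% of the way to its product bond order, and O3-H5 has covered 18% of the way to its product bond order. As for the sequence, along the path N5-H5 lags behind N9-H9, and along the path O3-H5 lags behind C1-H9. The guess that both hydrogens would move at once does not hold for the timing: H9 moves well ahead of H5. Over the whole set, the four forming and breaking bonds have made 40% of their change in bond order on average at the transition state. Concerning the place of the saddle point, the blind forecast that the transition state would be central holds: the transition state is central.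

The energies remain. A convention comes with them: the level is B3LYP-D3(BJ)/def2-SVP in the gas phase and the energies are given in electronic energy, unless something else is named; a barrier is counted from the minimum at the reactant end of the path. Between the two minima the computed path has a reaction energy of 3.0 kcal/mol in electronic energy between the minima at the two ends of the path at B3LYP-D3(BJ)/def2-SVP in the gas phase. The climb to the saddle point is a barrier in electronic energy above the minimum at the reactant end of the path at B3LYP-D3(BJ)/def2-SVP in the gas phase that comes to 69.4 kcal/mol. For this height, the blind forecast of 42.0 kcal/mol for the barrier in electronic energy above the minimum at the reactant end of the path at B3LYP-D3(BJ)/def2-SVP in the gas phase came out 27.4 kcal/mol too low.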